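Labels straight off: the bonds to make and break are all in `CCC[C:3]#[N+:1][S-:9].c1csc([CH:5]=[CH2:7])c1>>CCC[C:3]1=[N:1][S:9][C@H:5](c2cccs2)[CH2:7]1`. As drawn, from left to right, this step is a 1,3-dipolar cycloaddition of a nitrile sulfide to an alkene. Two bonds form, C3-C7 and S9-C5. No atom leaves its partner here. C7-C5 drops to a single bond, and C3-N1 is drawn triple on the left and double on the right. The left side has two molecules. One is the nitrile sulfide, a chain of C3, N1 and S9, with a positive formal charge on N1, a negative formal charge on S9, and a propyl group on C3. The other is the alkene, a vinyl group on a thiophene ring: C5 carries one hydrogen and the ring, joined through a ring carbon next to the thiophene sulfur, and C7 is the methylene end. The right side is one molecule with no formal charges and a new five-membered ring, running C3, N1, S9, C5, C7. There the propyl group stands on C3, and the thiophene ring and one hydrogen stand on C5, which is drawn as a stereocentre. S9 is now one of two sulfur atoms in a single molecule. Only the level of the energy changes: the geometries are those of B3LYP-D3(BJ)/def2-SVP; a reaction energy is the difference between the separate, relaxed molecules of the two sides; the comparison is of electronic energies in the gas phase. This step's reaction energy reads -41.3 kcal/mol at B3LYP-D3(BJ)/def2-SVP and -37.7 kcal/mol at B3LYP-D3(BJ)/def2-TZVP; the shift is +3.6 kcal/mol. In this class, with 792 steps counted, the shift has a median of +3.6 kcal/mol, eight of ten from +2.7 kcal/mol to +4.7 kcal/mol; among those counted, this step lies inside that span. With a further step of this class in hand, the reaction energy at B3LYP-D3(BJ)/def2-TZVP is estimated as the one at B3LYP-D3(BJ)/def2-SVP plus 3.6 kcal/mol, with a margin of 1.1 kcal/mol (how far the span above reaches from its median); that margin is on the change of level alone. On this step -41.3 kcal/mol plus 3.6 kcal/mol gives -37.7 kcal/mol, which is the value computed at B3LYP-D3(BJ)/def2-TZVP to the tenth. This step's reaction energy is better taken from ωB97M-V/def2-TZVP, which on the same geometries gives -48.1 kcal/mol.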